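`COC(=O)CC[S:3]C.COC[CH2:2][Br:8]`

Two bonds are at issue: S3-C2 has to form and C2-Br8 has to break, as drawn in `COC(=O)CC[S:3]C.COC[CH2:2][Br:8]>>COC[CH2:2][S@+:3](C)CCC(=O)OC.[Br-:8]`.

Start with what the drawing itself allows. The sulfide `COC(=O)CC[S:3]C` holds S3 between a methyl group and a chain of two methylene units that ends in an ester group. The alkyl halide `COC[CH2:2][Br:8]` carries Br8 on C2, a methylene end, and the neighbouring methylene carbon bears a methoxy group. Both changing bonds meet at C2, the one carbon that has to swap partners, from Br8 to S3. On the right-hand side S3 carries three carbon substituents and a positive formal charge in `COCC[S@+](C)CCC(=O)OC`, and Br8 stands alone as the anion `[Br-]`. The step drawn here, read from left to right, is a bimolecular alkylation of a sulfide by an alkyl halide to a sulfonium salt.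

The drawing gives atoms, bonds and formal charges and stops there. Energies and bond orders have to come from the calculation, and a careful reader asks what its terms are before accepting a single value. On energies, the level is B3LYP-D3(BJ)/ma-def2-SVP (with p functions on hydrogen) in a conductor-like polarizable continuum model of acetonitrile and the energies are given in electronic energy, unless something else is named; a barrier is counted from the complex of the two partners; the geometries were optimised in that medium too. As for the bonds, bond orders are Wiberg bond orders in the IAO basis and charges are IAO charges. Along the path the bonds change in one stage.

Now to the atoms themselves. What lengths do S3-C2 and C2-Br8 have, and what energy goes with them, near the start of the stretch? At 2% of the stretch of the path in which the bonds change the electronic energy at B3LYP-D3(BJ)/ma-def2-SVP (with p functions on hydrogen) in a conductor-like polarizable continuum model of acetonitrile is 5.7 kcal/mol above the complex of the two partners, with S3-C2 at 3.00 Å (bond order 0.04), C2-Br8 at 2.12 Å (0.88).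

The next thing to pin down is the summit. Where does the transition state lie? The transition state comes at 48% of the stretch of the path in which the bonds change. How high is that summit? The path carries a barrier in electronic energy above the complex of the two partners at B3LYP-D3(BJ)/ma-def2-SVP (with p functions on hydrogen) in a conductor-like polarizable continuum model of acetonitrile that comes to 16.0 kcal/mol. A single number deserves a second opinion, which comes as a barrier in electronic energy above the complex of the two partners at ωB97M-V/def2-TZVP//B3LYP-D3(BJ)/ma-def2-SVP (with p functions on hydrogen) in a conductor-like polarizable continuum model of acetonitrile that comes to 21.8 kcal/mol. How far have the two bond orders moved at that summit? The two forming and breaking bonds have made 47% of their change in bond order at the transition state, on average: by that measure (under 40% early, over 60% late) it is central; where it lies on the way, in per cent of the stretch, is another measure.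

Back to C2, the atom held between S3 and Br8: what lengths do S3-C2 and C2-Br8 have at the next point of the path? At 50% of the stretch of the path in which the bonds change the electronic energy at B3LYP-D3(BJ)/ma-def2-SVP (with p functions on hydrogen) in a conductor-like polarizable continuum model of acetonitrile is 16.0 kcal/mol above the complex of the two partners, with S3-C2 at 2.51 Å (bond order 0.39), C2-Br8 at 2.60 Å (0.41). The point at 50% of that stretch is not the path's end: its energy stands 26.6 kcal/mol above the minimum at the product end of the path. For the whole step the calculation gives a reaction energy of -10.6 kcal/mol in electronic energy between the minima at the two ends of the path at B3LYP-D3(BJ)/ma-def2-SVP (with p functions on hydrogen) in a conductor-like polarizable continuum model of acetonitrile.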